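In `COC(=O)[c:8]1c(=O)o[cH:4][cH:9][cH:7]1.c1coc([CH:2]=[CH2:5])n1>>COC(=O)[C@@:8]12C(=O)O[C@@H:4]([CH:9]=[CH:7]1)[C@H:2](c1ncco1)[CH2:5]2`, a methyl ester group sits on C8 of the pyrone, and an oxazole ring sits on C2 of the alkene. As drawn, from left to right, this step is a Diels-Alder reaction of a 2-pyrone with an alkene. The pyrone `COC(=O)[c:8]1[cH:7][cH:9][cH:4]oc1=O` is a six-membered ring of five carbons and one oxygen, and its reacting carbons run C8, C7, C9, C4. C8 carries the ester group and is bonded to the lactone carbonyl carbon, so this reacting end bears two carbonyl groups and no hydrogen. C4, the opposite end, carries one hydrogen and is bonded to the ring oxygen. C7 and C9 each carry one hydrogen and lie between the two ends. In the partner `[CH2:5]=[CH:2]c1ncco1`, C5 is a methylene end with two hydrogens, and C2 carries one hydrogen and the oxazole ring, attached through the carbon that stands between the oxygen and the nitrogen of that ring. Two bonds form: C8-C5 joins the ester-bearing carbon to the methylene end, and C4-C2 joins the oxygen-bearing carbon to the oxazole-bearing carbon. C5-C2 drops to a single bond. Within the pyrone, C8-C7 and C9-C4 drop to single bonds, and C7-C9 rises to a double bond. The product `COC(=O)[C@:8]12[CH:7]=[CH:9][C@H:4](OC1=O)[C@H:2](c1ncco1)[CH2:5]2` holds a new six-membered carbocycle, and the lactone link now stands as a bridge between C8 and C4. C8 is now a quaternary carbon, and C4 bears the ring oxygen, one hydrogen and C2. Barriers from the separated molecules, in electronic energy, in the gas phase, on geometries optimised at B3LYP-D3(BJ)/def2-SVP. 18.6 kcal/mol at M06-2X/def2-TZVP, 18.1 kcal/mol at ωB97M-V/def2-TZVP: this step's barrier moves by -0.5 kcal/mol between the two. Among the 36 steps of its class computed alike the median move is 0.0 kcal/mol; between -0.4 kcal/mol and +0.5 kcal/mol lie eight of ten: this step lies under the lower end of that span. Between M06-2X/def2-TZVP and ωB97M-V/def2-TZVP the class's median move is small, 0.0 kcal/mol: on a next step of this class computed alike it is the allowance that counts: 0.5 kcal/mol around the barrier at M06-2X/def2-TZVP with the median added, as in eight of ten or more of these steps. This step's own sum, 18.6 kcal/mol, misses its barrier at ωB97M-V/def2-TZVP by 0.5 kcal/mol: within the allowance; that allowance is the span's longer side: a step can lie beyond the nearer end of the span and within the allowance; taken as it is, the barrier at M06-2X/def2-TZVP misses that at ωB97M-V/def2-TZVP by 0.5 kcal/mol; this step is itself among the 36 steps counted.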